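Which bonds have to be made and which have to be broken, label by label, in `C[CH:8]=[N+:7]=[N-:2].CCN(C)[C:5]#[N:9]>>CCN(C)[C:5]1=[N:9][N:2]=[N:7][C@H:8]1C`? As drawn, from left to right, this step is a 1,3-dipolar cycloaddition of a diazo compound to a nitrile.

Two bonds have to be made: C8-C5 and N2-N9. Neither molecule gives up an atom, and no bond breaks: each pair of atoms joined on the left stays joined on the right.

What does the diazo compound bring to these bonds? It is diazoethane, and its reacting part is a chain of three atoms: C8, N7 and N2. C8 carries a methyl group and one hydrogen and is drawn with a double bond to N7. N7 bears a formal positive charge and is drawn with a double bond to the terminal N2, which bears a formal negative charge. The new bonds go to the two ends of this chain, and N7 takes no new partner.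

What does the nitrile bring? Its C5 is joined by a triple bond to the terminal N9, and its other bond goes to an amine nitrogen that carries an ethyl group and a methyl group. C5 takes the new bond from C8, and N9 takes the new bond from N2.

What becomes of the multiple bonds? C8-N7 drops to a single bond, and C5-N9 drops to a double bond. N7-N2 is drawn as a double bond on both sides of the arrow.

What is new in the product? The two new bonds close a five-membered ring, and the drawn formal charges are gone. C8 now bears a methyl group, a hydrogen, N7 and C5, and it is drawn as a stereocentre.

Geometries from B3LYP-D3(BJ)/def2-SVP; on them electronic energies in the gas phase, barriers from the separated molecules. Between B3LYP-D3(BJ)/def2-SVP and ωB97M-V/def2-TZVP this step's barrier moves by +2.5 kcal/mol: from 16.4 kcal/mol to 18.9 kcal/mol. In its class, 44 steps computed alike, the same change comes to +3.5 kcal/mol in the median and to between +2.9 kcal/mol and +6.3 kcal/mol in eight of ten: this step lies under the lower end of that span. In eight of ten or more of these steps the class's median, added to the barrier at B3LYP-D3(BJ)/def2-SVP, gave the barrier at ωB97M-V/def2-TZVP to within 2.8 kcal/mol: on a next step of the class computed alike allow for that much. For this step the sum is 19.9 kcal/mol and the barrier at ωB97M-V/def2-TZVP 18.9 kcal/mol: 1.0 kcal/mol apart, within the allowance; that allowance is the span's longer side: a step can lie beyond the nearer end of the span and within the allowance; taken as it is, the barrier at B3LYP-D3(BJ)/def2-SVP misses that at ωB97M-V/def2-TZVP by 2.5 kcal/mol; this step is itself among the 44 steps counted.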